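At the reactant end of the path stands the acyl azide `[N-]=[N+]=NC(=O)CCCc1ccccc1`, with every bond as drawn. The whole step, with its reacting atoms labelled, is written `O=[C:1]([N:6]=[N+:9]=[N-:5])[CH2:2]CCc1ccccc1>>[N:5]#[N:9].O=[C:1]=[N:6][CH2:2]CCc1ccccc1`. As drawn, from left to right, this step is a Curtius rearrangement.

Take the left side to begin with. C1 is the carbonyl carbon: it holds the oxygen, the methylene carbon C2 and N6, the nitrogen of the azide chain that is bound to carbon. The chain runs from N6 through N9, which bears the formal positive charge, to N5, which bears the formal negative charge. C2 opens a tether of three methylene carbons that ends at the phenyl ring. On the right side, N9 and N5 stand apart as dinitrogen, `N#N`, and the remaining fragment is the isocyanate `O=[C:1]=[N:6][CH2:2]CCc1ccccc1`, in which C1 is bound to the oxygen and to N6, and N6 is bound to C2.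

Comparing the two sides gives the list of changes. Two bonds break, C2-C1 and N6-N9. One bond forms, C2-N6. C1-N6 rises to a double bond. N9-N5, a double bond on the left, is a triple bond on the right. C2 has thus moved from carbon to nitrogen and has taken the tether and the phenyl ring with it.

The drawn structures give the two ends and nothing in between. Three bonds carry the story, C2-N6, C2-C1 and N6-N9; by bond order is meant the Wiberg bond order in the IAO basis. Three questions stay open. Where on the path does the transition state lie? How high does it stand? And do these three bonds change together, or one after the other?

The energies need a convention. Energies are given in electronic energy at B3LYP-D3(BJ)/def2-SVP in the gas phase, unless something else is named, and a barrier is counted from the minimum at the reactant end of the path.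

The path can now be followed from the reactant end. The place to begin is the distance from C2 to N6, with the link from N6 to N9 next to it. 1% into the stretch of the path in which the bonds change, the electronic energy at B3LYP-D3(BJ)/def2-SVP in the gas phase stands at 13.7 kcal/mol above the minimum at the reactant end of the path; C2-N6 is 2.39 Å long (bond order 0.02), C2-C1 is 1.54 Å long (0.95), N6-N9 is 1.40 Å long (1.24).

Now the opening question: where is the highest point of the path? The transition state comes at 25% of the stretch of the path in which the bonds change. Judged by how far the bond changes have come, the transition state is early. The same three bonds are what to look at in the molecule at that saddle point. 25% into the stretch of the path in which the bonds change, the electronic energy at B3LYP-D3(BJ)/def2-SVP in the gas phase stands at 36.3 kcal/mol above the minimum at the reactant end of the path; C2-N6 is 2.18 Å long (bond order 0.17), C2-C1 is 1.60 Å long (0.77), N6-N9 is 1.82 Å long (0.46). At the transition state, C2-N6 is less advanced than N6-N9, and at the transition state, N6-N9 is further along than C2-C1.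

How high is that saddle point? The climb comes out as a barrier of 36.3 kcal/mol in electronic energy above the minimum at the reactant end of the path at B3LYP-D3(BJ)/def2-SVP in the gas phase. Right beside it the calculation places a barrier of 28.0 kcal/mol in electronic energy above the minimum at the reactant end of the path at ωB97M-V/def2-TZVP//B3LYP-D3(BJ)/def2-SVP in the gas phase.

That leaves the sequence of the bonds. Along the path C2-N6 lags behind N6-N9, and along the path C2-C1 lags behind N6-N9. Each bond can also be placed on the stretch by itself: N6-N9 reaches half of its change at 16% of the stretch of the path in which the bonds change, C2-C1 reaches half of its change at 45% of that stretch, and C2-N6 reaches half of its change at 51% of that stretch.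

The next place to look lies at the other edge of the stretch, with C2 between C1 and N6 and with N9 beside N6. 99% into the stretch of the path in which the bonds change, the electronic energy at B3LYP-D3(BJ)/def2-SVP in the gas phase stands at 26.7 kcal/mol below the minimum at the reactant end of the path; C2-N6 is 1.51 Å long (bond order 0.90), C2-C1 is 2.14 Å long (0.05), N6-N9 is 2.76 Å long (0.01). The point at 99% of that stretch is not the path's end: its energy stands 17.5 kcal/mol above the minimum at the product end of the path. The step has a reaction energy in electronic energy between the minima at the two ends of the path at B3LYP-D3(BJ)/def2-SVP in the gas phase that comes to -44.2 kcal/mol. With the geometries unchanged, a better level, ωB97M-V/def2-TZVP, gives this step a reaction energy of -51.9 kcal/mol.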